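`C[C@H](NC(=O)[C@H:3](C)[C@@H:1]1[CH2:4][CH2:2][C@H:6]([c:8]2c3c(ccc(c3)F)ncc2)[CH2:7][CH2:5]1)c1ccc(cc1)Cl`

The rings first: a cyclohexane sits in the middle, bonded through C6-C8 to a fluorine-bearing quinoline, and through C1-C3 to an arm that leads by way of an amide to a chlorophenyl ring. You asked how this molecule moves, and here it is: `C[C@H](NC(=O)[C@H:3](C)[C@@H:1]1[CH2:4][CH2:2][C@H:6]([c:8]2c3c(ccc(c3)F)ncc2)[CH2:7][CH2:5]1)c1ccc(cc1)Cl`. The moving atoms are C1-C5-C7-C6-C2-C4, joined in a loop by the bond C4-C1. The motion is a cyclohexane ring passing out of its chair. The quinoline on C6 and the arm on C1 ride along, at opposite corners of the ring, and C3 also carries a methyl group. Structures and energies rest on OrbMol v2, which is a neural network potential. Which way do those two groups point at the start? In the chair, C3 on C1 is axial and C8 on C6 is equatorial. The path starts from this chair, which need not be the lower one. What shape does the ring reach? A chair stands at the start and a boat-like form at the end. How deep is the pucker along the way? At the transition state the total pucker of the ring comes to 0.55 Å; it is 0.55 Å in the chair and 0.72 Å in the boat-like form. The potential stands in for ωB97M-V with def2-TZVPD. What does the motion cost? Let us read the energies along the path. The scale is gas-phase electronic energy, from the first minimum. The ring faces a climb of 7.9 kcal/mol to the saddle point. The path began from a single initial conformer. From the boat-like form, the path offers 2.7 kcal/mol for the reverse step. The second minimum sits 5.2 kcal/mol above the first. This is the first leg of a ring inversion; the way on to the other chair was not computed.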